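`O=[c:7]1[o:5][c:2](-c2cc(F)cc(F)c2)[n:8][s:3]1`

The bonds that have to break are C2-O5 and S3-C7, in the reaction as drawn: `O=[c:7]1[o:5][c:2](-c2cc(F)cc(F)c2)[n:8][s:3]1>>O=[C:7]=[O:5].Fc1cc(F)cc([C:2]#[N+:8][S-:3])c1`. The step drawn here, read from left to right, is a loss of carbon dioxide from a 1,3,4-oxathiazol-2-one to a nitrile sulfide. The reactant `O=[c:7]1[o:5][c:2](-c2cc(F)cc(F)c2)[n:8][s:3]1` is a neutral five-membered ring whose atoms run C7, O5, C2, N8, S3 and back to C7. C7 carries an exocyclic carbonyl oxygen, and C2 bears the aryl group, a phenyl ring with fluorine at both positions meta to its link to C2. Loss of the two bonds divides the ring atoms into two sets: C7 with O5, and C2 with N8 and S3. The product side accordingly holds two separate molecules. One is `O=[C:7]=[O:5]`, in which C7 is doubly bonded to O5 and to the carbonyl oxygen of the reactant; C7-O5 rises to a double bond. The other is `Fc1cc(F)cc([C:2]#[N+:8][S-:3])c1`, an open chain that ends in S3 and has the aryl group at its other end, on C2. Its C2-N8 link is drawn as a triple bond, and it carries a formal positive charge on N8 and a formal negative charge on S3. No bond forms between atoms that were apart in the reactant. Only the level of the energy changes: the geometries are those of B3LYP-D3(BJ)/def2-SVP; each reaction energy is taken between the separate, relaxed molecules of the two sides; all energies are electronic energies in the gas phase. For this step the calculation gives a reaction energy of 15.1 kcal/mol at B3LYP-D3(BJ)/def2-SVP and of 22.8 kcal/mol at ωB97M-V/def2-TZVP, a shift of +7.7 kcal/mol. For this class (261 counted steps), the shift has a median of +7.5 kcal/mol, eight of ten from +6.1 kcal/mol to +9.0 kcal/mol; among those counted, this step lies inside that span. For a further step of this class, the reaction energy at ωB97M-V/def2-TZVP is estimated as the one at B3LYP-D3(BJ)/def2-SVP plus 7.5 kcal/mol, usually to within 1.5 kcal/mol (how far the span above reaches from its median); such a margin covers the move from one level to the other and says nothing of the error left at the second. For this step the rule yields 15.1 kcal/mol plus 7.5 kcal/mol, that is 22.6 kcal/mol; the calculation at ωB97M-V/def2-TZVP has 22.8 kcal/mol; the difference, 0.2 kcal/mol, is inside the margin.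

How often such an estimate holds was counted on some computed cases of the class; for further cases it may hold less often.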